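A forecaster was given the structures, the bonds that change, the level, the medium and the questions to answer; it could see no energy, no distance and no bond order. The step in front of it is `CO[C:3]([O:4][CH2:6][C:2](C(F)F)=[CH2:1])=[S:5]>>CO[C:3](=[O:4])[S:5][CH2:1][C:2](C(F)F)=[CH2:6]`.

As drawn, from left to right, this step is a concerted [3,3] rearrangement of an O-allylic thiono compound to the S-allylic thiolo compound.

In the reactant, C3 carries a methoxy group, a double bond to S5 and a single bond to O4. O4 is joined to the methylene carbon C6, and C6 is joined to C2. C2 bears the difluoromethyl group and a double bond to the terminal methylene carbon C1. As drawn, S5-C1 forms as a new bond and O4-C6 breaks. C3-O4 rises to a double bond and S5-C3 drops to a single bond. C6-C2 rises to a double bond and C2-C1 drops to a single bond. The product thus has a carbonyl group on C3, with S5 bound to C1 and the alkene between C2 and C6. The reacting atoms C3, O4, C6, C2, C1 and S5 form a ring of six atoms.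

The forecaster reasoned that the step would trade a weak carbon-sulfur double bond for a strong carbon-oxygen double bond and run strongly downhill. The forecaster concluded that the transition state would be early and would resemble the reactant. It expected O4-C6 to be stretched only moderately at that point. It expected the S5-C1 contact to stay long because of the large size of sulfur. The forecaster thought the methoxy group on C3 would help the loosening of O4-C6 and would lower the barrier somewhat. The difluoromethyl group on C2 was thought to have a small influence on the barrier, perhaps a slight increase. From these points the forecaster judged a value for the barrier and a value for each of the two distances.

The energies of the step come next. What follows is electronic energy at B3LYP-D3(BJ)/def2-TZVP on geometries from B3LYP-D3(BJ)/def2-SVP in the gas phase wherever nothing else is named, with each barrier counted from the reactant at its lowest located minimum. Across the whole step the calculation finds a reaction energy in electronic energy between the separate, relaxed molecules of the two sides at B3LYP-D3(BJ)/def2-TZVP//B3LYP-D3(BJ)/def2-SVP in the gas phase that comes to -17.3 kcal/mol. The climb comes out as a barrier in electronic energy above the reactant at its lowest located minimum at B3LYP-D3(BJ)/def2-TZVP//B3LYP-D3(BJ)/def2-SVP in the gas phase that comes to 24.6 kcal/mol. The blind forecast of 27.0 kcal/mol for the barrier in electronic energy above the reactant at its lowest located minimum at B3LYP-D3(BJ)/def2-TZVP//B3LYP-D3(BJ)/def2-SVP in the gas phase lies 2.4 kcal/mol over the calculated value.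

The geometry of the saddle point is the next question, beginning with the bond that breaks. This bond starts from an O4-C6 distance of 1.44 Å at the reactant end of the path. The saddle-point structure then has an O4-C6 distance of 1.89 Å at the transition state. The forecast of 2.05 Å for O4-C6 is 0.16 Å longer than the calculated value.

On the sulfur side, the same structure has an S5-C1 distance of 2.57 Å. The forecast of 2.55 Å for S5-C1 is 0.02 Å shorter than the calculated value and counts as a hit. The finished bond appears as an S5-C1 distance of 1.84 Å at the product end of the path.

How far the electrons have moved is a separate matter from the distances. By bond order is meant the Wiberg bond order in the IAO basis, by charge the IAO charge, at B3LYP-D3(BJ)/def2-SVP. The bonds drawn as forming and breaking carry an S5-C1 bond order of 0.31 at the transition state and an O4-C6 bond order of 0.43. The C3 side of the ring has a C3-O4 bond order of 1.41 and an S5-C3 bond order of 1.33. The C2 side of the ring has a C6-C2 bond order of 1.33 and a C2-C1 bond order of 1.53. The oxygen atom appears as O4 with a charge of -0.31 e at the reactant end of the path and as O4 with a charge of -0.40 e at the transition state. The sulfur atom appears as S5 with a charge of -0.21 e at the reactant end of the path and as S5 with a charge of -0.21 e at the transition state.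

The position of the saddle point on the path remains. S5-C1 has covered 32% of the way to its product bond order, while O4-C6 has covered 52% of the way to its product bond order. The two forming and breaking bonds have made 42% of their change in bond order on average. O4-C6 is further along than S5-C1 at the transition state, and the structure has a synchronicity of 0.76 at the transition state. Along the path the bonds change in one stage. The blind forecast that the transition state would be early does not hold: the saddle point is central.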